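The bond to be made in the reaction `[H]/[N:4]=[C:5]([OH:7])\[CH:8]=[C:2](/C)N>>C[C:2](N)([OH:7])[CH:8]=[C:5]=[NH:4]` is C2-O7. The bond to be broken is C5-O7. What changes in this step is this: a carbon-oxygen bond forms, a carbon-oxygen bond breaks, a carbon-carbon single bond becomes a double bond and a carbon-carbon double bond becomes a single bond; the class of this step holds steps that start from one molecule, taken from two public data sets and computed anew, that share one pattern of such changes with it. Of a structure only the changing bonds, and which of them have an atom in common, decide on membership; 10 non-hydrogen atoms is the largest member's size. The reactant is a single open-chain molecule whose backbone runs N4, C5, C8, C2, and the product is an isomer of it. No atom carries a formal charge on either side of the arrow. N4 carries one hydrogen and is double-bonded to C5. C5 also bears the hydroxyl group, whose oxygen is O7, and is joined to C8 by a single bond. C8 carries one hydrogen and is double-bonded to C2, which bears a methyl group and an amino group. C5 and C2, the old and the new partner of O7, are both bonded to C8. C2-C8 drops to a single bond, and C5-C8 rises to a double bond. The product is a ketenimine: C5 now stands between two double bonds, one to C8 and one to N4, while C2 has become a saturated carbon bearing the hydroxyl group beside its methyl and amino groups. At the saddle point C2, C8, C5 and O7 form a ring of four atoms, and N4 lies outside it. The geometries come from B3LYP-D3(BJ)/def2-SVP; the barriers, electronic energies in the gas phase, count from the minimum at the reactant end of the path. Between B3LYP/def2-SVP and B3LYP-D3(BJ)/def2-SVP this step's barrier moves by -0.5 kcal/mol: from 64.4 kcal/mol to 63.9 kcal/mol. For that change the class's median is -0.4 kcal/mol over 302 steps computed alike; eight of ten lie between -1.1 kcal/mol and +0.2 kcal/mol; this step lies inside that span. -0.4 kcal/mol: so small is the class's median move between B3LYP/def2-SVP and B3LYP-D3(BJ)/def2-SVP; for a next step of this class computed alike the allowance is what matters, 0.7 kcal/mol around the barrier at B3LYP/def2-SVP with the median added; eight of ten or more of the counted steps lay inside. For this step the sum of 64.4 kcal/mol and the median is 64.0 kcal/mol; the barrier at B3LYP-D3(BJ)/def2-SVP is 63.9 kcal/mol, 0.1 kcal/mol away, within the allowance; without the median the distance is 0.5 kcal/mol. This step belongs to the 302 steps counted.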